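The one bond to break in `[CH:8]1=[CH:2][O:3][CH2:9]1>>[CH:8]([CH:2]=[O:3])=[CH2:9]` is O3-C9, and no bond has to be made between atoms that are not already joined.

The step drawn here, read from left to right, is a four-electron ring opening of a 2H-oxete.

What does the reactant hold? It is a four-membered ring of C8, C2, O3 and C9, with a double bond between C8 and C2. C9 is a methylene carbon, C2 and C8 each carry one hydrogen, and the reacting atoms bear no further substituent.

What does the product hold? It is propenal, an open chain that runs from the methylene end C9 through C8 to the aldehyde carbon C2 and its oxygen O3.

How do the other bonds change between these two structures? O3-C2 rises to a double bond and C8-C9 rises to a double bond, while C2-C8 drops to a single bond.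

Every barrier here is an electronic energy at B3LYP-D3(BJ)/def2-SVP; the geometries are those optimised in the gas phase, and a solvent model enters by single-point energies on them; a barrier is counted from the reactant at its lowest located minimum.

This step's barrier is 26.4 kcal/mol in the gas phase and 25.8 kcal/mol in a conductor-like polarizable continuum model of toluene: a change of -0.6 kcal/mol.

Taking the 318 counted steps of the class together, eight of ten shifts lie from -1.3 kcal/mol to -0.4 kcal/mol, around a median of -0.9 kcal/mol; this step is one of the counted; it lies within that span.

Where a further step of this class comes in, its barrier in the gas phase less 0.9 kcal/mol stands for the one in the conductor-like model of toluene, the margin being 0.5 kcal/mol, the span's greatest distance from the median; the margin speaks of the shift alone and leaves open whether the continuum model is right; with 0.5 kcal/mol of margin on 0.9 kcal/mol, eight cases of ten share the sign of the shift, while its size runs from -1.3 kcal/mol to -0.4 kcal/mol.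

Carried out on this step, the rule gives 26.4 kcal/mol less 0.9 kcal/mol, that is 25.5 kcal/mol, beside 25.8 kcal/mol computed in the conductor-like model of toluene, and that leaves 0.3 kcal/mol, inside the margin; without the 0.9 kcal/mol of the rule the gap is 0.6 kcal/mol.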